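`C[C:8]1(C)[C:4](=O)[NH:2][CH:6]1O`

The bonds to name are C8-C4, C6-N2, C8-C6 and N2-C4, in this reaction: `C[C:8]1(C)[C:4](=O)[NH:2][CH:6]1O>>C[C:8](C)=[CH:6]O.O=[C:4]=[NH:2]`. A class here gathers steps in which the same bonds change; in this step a carbon-carbon bond breaks, a carbon-nitrogen bond breaks, a carbon-carbon single bond becomes a double bond and a carbon-nitrogen single bond becomes a double bond; its fellow members are steps that start from one molecule, from two public data sets, recomputed here. In the steps of one class the same bonds change and the same ones share an atom; the members have at most 9 non-hydrogen atoms. The starting molecule `C[C:8]1(C)[C:4](=O)[NH:2][CH:6]1O` is a lactam on a four-membered ring, and the ring runs C8, C4, N2, C6. C8 is a quaternary carbon: it bears two methyl groups and has no hydrogen. C4 is the carbonyl carbon of the amide. N2 is the amide nitrogen and bears one hydrogen. C6 bears a hydroxyl group and one hydrogen, and it holds oxygen and nitrogen on the same carbon. C8-C4 breaks, and C6-N2 breaks in the same step. The ring opens at two bonds that share no atom, and one molecule gives two. C8-C6 rises to a double bond, and `C[C:8](C)=[CH:6]O` is the new enol: across that double bond, C8 now bears the two methyl groups and C6 the hydroxyl group and a hydrogen. N2-C4 rises to a double bond, and `[NH:2]=[C:4]=O` is isocyanic acid, a chain of three heavy atoms with C4 in the middle, doubly bonded to N2 and to its oxygen, while N2 bears its hydrogen. B3LYP-D3(BJ)/def2-SVP, gas phase, for energies, geometries and harmonic frequencies alike; in this class one molecule passes through the saddle point, and both barriers count from the minimum at the reactant end of the path. To the electronic barrier is added the change in zero-point energy, the energy that a molecule's vibrations keep even at absolute zero. This step has an electronic barrier of 41.2 kcal/mol; with zero-point energy it stands at 39.2 kcal/mol: a correction of -2.0 kcal/mol. The class is counted over 77 steps: their median correction is -3.1 kcal/mol, and four in five of them fall between -3.9 kcal/mol and -1.9 kcal/mol; the step told here lies inside that range. Taking 3.1 kcal/mol off the electronic barrier of each of these steps gave the one with zero-point energy to within 1.2 kcal/mol in at least four cases in five: the margin to keep. The rule's answer for this step is 38.1 kcal/mol, the calculated barrier 39.2 kcal/mol; they part by 1.1 kcal/mol: inside the margin.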